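`O=c1o[cH:4][c:8](C(F)(F)F)[cH:1][cH:6]1.CS[C:9]#[CH:7]>>CS[C:9]1=[CH:7][C@H:6]2C(=O)O[C@@H:4]1[C:8](C(F)(F)F)=[CH:1]2`

`O=c1o[cH:4][c:8](Cl)[cH:1][cH:6]1.CS[C:9]#[CH:7]>>CS[C:9]1=[CH:7][C@@H:6]2C(=O)O[C@H:4]1[C:8](Cl)=[CH:1]2`

The pair shown is made of two reactions of a single class: from left to right as drawn, a Diels-Alder reaction of a 2-pyrone with an alkyne each time.

One group separates the two reactions: C8 of the pyrone ring bears a trifluoromethyl group in the trifluoromethyl member and a chlorine atom in the chloro member. On the left-hand side of each reaction stand two molecules, that substituted pyrone and the same alkyne. The pyrone is a six-membered ring of five carbons and one oxygen, with a carbonyl carbon between that oxygen and C6, and with C4 bonded to the oxygen on its other side. The alkyne has a methylthio group on C9 and a hydrogen on C7. On the right-hand side of each reaction stands one bicyclic molecule. Two bonds form, C6-C7 and C4-C9, and they close a new six-membered carbocycle of C4, C8, C1, C6, C7 and C9, with the lactone unit bridging C4 and C6. No connection between atoms is gone. What is gone are multiple bonds: C8-C4 drops to a single bond, C6-C1 drops to a single bond, and C7-C9 drops from a triple to a double bond. C1-C8 rises to a double bond. On both sides the changed group stands on C8. C8 is itself an atom of C8-C4 and C1-C8, it is next to C4, where one new bond closes, and it is two bonds from C6, where the other closes.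

Reactants and products keep the structures optimised at B3LYP-D3(BJ)/def2-SVP, where their harmonic frequencies are computed as well; the four reaction energies are computed at B3LYP-D3(BJ)/def2-SVP for the gas phase; lower means further towards the negative; at 1.0 kcal/mol or less apart, two reaction energies are too close to call; either member's reaction energy is a difference between the separate, relaxed molecules of the two sides: right-hand side less left-hand side; zero-point correction means adding, for each molecule, the energy that its harmonic vibrations keep at absolute zero.

In electronic energy the reaction energy of the trifluoromethyl member is -41.4 kcal/mol and that of the chloro member -42.5 kcal/mol; the two differ by 1.1 kcal/mol, with the chloro member the lower.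

Taken in the zero-point-corrected energy, the reaction energy is -36.9 kcal/mol in the trifluoromethyl member's case and -38.0 kcal/mol in the chloro member's; the two differ by 1.1 kcal/mol, with the chloro member the lower.

The chloro member's reaction energy less the trifluoromethyl member's equals the energy of an exchange on paper, in which the chloro member's reaction runs forwards and the trifluoromethyl member's backwards.

The step from electronic energy to the zero-point-corrected energy changes the reaction energy of the trifluoromethyl member by +4.5 kcal/mol and that of the chloro member by +4.5 kcal/mol: the difference stays at -1.1 kcal/mol, the same to the tenth.

In this class, where 533 pairs of 315 reactions are counted, a reaction energy shifts by 4.2 kcal/mol in the median, a difference by 0.2 kcal/mol (sizes only); eight in ten differences change by 0.6 kcal/mol at most; a lower member is named in electronic energy in 414 pairs; in the zero-point-corrected energy that member stays lower in 393, gives way in none, and the call is too close in 21; that count includes this pair.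

If a further pair from the class is to be judged, the difference in electronic energy is kept as the estimate in the zero-point-corrected energy, with 0.6 kcal/mol either way covering eight cases out of ten; of the 414 ranked pairs the ranking survives in 393; single reaction energies are shifted at least twice as much, 4.2 kcal/mol against 0.2 kcal/mol in the median; the accuracy of the harmonic treatment is not what these counts test.

In this pair the difference is the same to the tenth at both settings, within the rule's 0.6 kcal/mol; and the chloro member keeps the lower reaction energy from electronic energy to the zero-point-corrected energy.

How often such an estimate holds was counted on some computed cases of the class; for further cases it may hold less often.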